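`C[N:1]=[N+:7]=[N-:8].N#CC[CH:5]=[CH2:9]>>C[N:1]1[N:7]=[N:8][C@@H:5](CC#N)[CH2:9]1`

`Fc1ccc([N:1]=[N+:7]=[N-:8])cc1.N#CC[CH:5]=[CH2:9]>>N#CC[C@H:5]1[N:8]=[N:7][N:1](c2ccc(F)cc2)[CH2:9]1`

Taken from left to right as drawn, each of the two reactions is a 1,3-dipolar cycloaddition of an azide to an alkene.

The single change between the two structures is the group on N1: a methyl group in the methyl member, a 4-fluorophenyl group in the 4-fluorophenyl member. On the left-hand side of each reaction stand two separate molecules. One is the azide, a chain of three nitrogens, N1, N7 and N8, with double bonds N1-N7 and N7-N8, a formal positive charge on N7 and a formal negative charge on N8. The other is the alkene, whose double bond joins C5 and C9; C9 is a methylene end and C5 bears a cyanomethyl group. On the right-hand side of each reaction stands one molecule, with a five-membered ring of N1, N7, N8, C5 and C9 and no formal charges. Two bonds are new there in both members: N1-C9 forms and N8-C5 forms. C9-C5 drops to a single bond, and N1-N7 drops to a single bond. The changed group sits directly on N1, an atom whose bonds change, on both sides: at the end of the azide chain on the left, and on a ring atom bonded to N7 and C9 on the right. In the 4-fluorophenyl member, a carbon of the phenyl ring is bonded to N1, and the fluorine stands at the ring position opposite that carbon, away from the atoms whose bonds change.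

Structures are not part of the comparison: reactants and products are those optimised at B3LYP-D3(BJ)/def2-SVP for both levels; both reaction energies are defined alike: the difference between the separate, relaxed molecules of the two sides, with the left-hand side subtracted; lower means more negative or less positive, and a lower member is named only where the two differ by more than 1.0 kcal/mol; the four reaction energies are electronic energies, computed for the gas phase.

Taken at B3LYP-D3(BJ)/def2-SVP, the reaction energy is -29.8 kcal/mol in the methyl member's case and -28.9 kcal/mol in the 4-fluorophenyl member's; the two differ by 0.9 kcal/mol: too close to call.

At ωB97M-V/def2-TZVP the reaction energy of the methyl member is -32.2 kcal/mol and that of the 4-fluorophenyl member -31.0 kcal/mol, so that the methyl member lies 1.2 kcal/mol lower.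

The 4-fluorophenyl member's reaction energy less the methyl member's equals the energy of an exchange on paper, in which the 4-fluorophenyl member's reaction runs forwards and the methyl member's backwards.

Putting ωB97M-V/def2-TZVP in place of B3LYP-D3(BJ)/def2-SVP shifts the methyl member's reaction energy by -2.4 kcal/mol and the 4-fluorophenyl member's by -2.1 kcal/mol: the difference goes from +0.9 kcal/mol to +1.2 kcal/mol, a change of 0.3 kcal/mol.

The count for this class covers 837 pairs built from 758 reactions: a pair's difference changes by a median of 0.4 kcal/mol, against 2.8 kcal/mol for a reaction energy alone, both as sizes; in eight pairs out of ten the change is 1.0 kcal/mol or less; a lower member can be named at B3LYP-D3(BJ)/def2-SVP in 574 pairs: at ωB97M-V/def2-TZVP the same member is lower in 482, the other in 3, and the call is too close in 89; this pair is one of the pairs counted for the class.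

On a further pair from this class, the difference at B3LYP-D3(BJ)/def2-SVP serves as the estimate at ωB97M-V/def2-TZVP, to within 1.0 kcal/mol eight times out of ten; of the 574 ranked pairs the ranking survives in 482; for a single reaction energy the median shift is 2.8 kcal/mol: at least twice a difference's 0.4 kcal/mol; agreement between the two settings is counted; the accuracy of either level is a separate matter.

Carried over unchanged, this pair's difference would be off by 0.3 kcal/mol, within the 1.0 kcal/mol allowed; the call is too close at B3LYP-D3(BJ)/def2-SVP; at ωB97M-V/def2-TZVP the lower reaction energy belongs to the methyl member.

How often such an estimate holds was counted on some computed cases of the class; for further cases it may hold less often.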